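Start at the reactant end, where two separate molecules lie side by side. One is `Cl[C:8]#[N+:4][O-:1]`, a chain of three reacting atoms: the oxygen O1 carries the formal negative charge, the nitrogen N4 the positive one, and the carbon C8 holds a chlorine. The other is `COC[CH:7]=[CH2:6]`, an alkene whose unsubstituted methylene end is C6 and whose inner carbon C7 carries the methoxymethyl group.

The product is `COC[C@H:7]1[O:1][N:4]=[C:8](Cl)[CH2:6]1`, a ring of five atoms as drawn. Reading one structure against the other tells which bonds have to change. C8-C6 forms, joining the chlorinated carbon to the methylene end of the alkene. O1-C7 forms, tying the oxygen to the substituted carbon. Inside the partners, C8-N4 drops to a double bond and C6-C7 drops to a single bond. The chlorine stays on C8 and the ether side chain stays on C7 throughout.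

That leaves the questions which the drawings cannot answer. Where on the way does the transition state lie? How high is it? How long are the two new bonds at the top, and how long near the end?

Two conventions are needed to follow the path. On the energies: unless something else is named, an energy here is an electronic energy at B3LYP-D3(BJ)/def2-SVP in the gas phase, and a barrier is counted from the complex of the two partners. On the bonds: bond orders are Wiberg bond orders in the IAO basis.

Now walk along from the reactant side. The reacting atoms O1, N4, C8, C6 and C7 make up a ring of five atoms at the saddle point, and the thing to watch in it is the pair of gaps that have to close. In the calculation, at 25% of the stretch of the path in which the bonds change the electronic energy at B3LYP-D3(BJ)/def2-SVP in the gas phase is 10.3 kcal/mol above the complex of the two partners, with C8-C6 at 2.27 Å (bond order 0.24), O1-C7 at 2.51 Å (0.16). As for the location of the top, the transition state comes at 26% of the stretch of the path in which the bonds change. By the same measure, judged by how far the bond changes have come, the transition state is early.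

How high is the top itself? The computed climb is a barrier in electronic energy above the complex of the two partners at B3LYP-D3(BJ)/def2-SVP in the gas phase that comes to 10.4 kcal/mol. A second energy evaluation on the same geometries yields a barrier in electronic energy above the complex of the two partners at ωB97M-V/def2-TZVP//B3LYP-D3(BJ)/def2-SVP in the gas phase that comes to 12.9 kcal/mol.

Is there a resting place on the far side, or does the ring close in one go? According to the computed profile, the path runs in one stage.

What remains is to look at the product end. The points of interest there are again the two new links of the ring, the one from the chlorinated carbon and the one from the oxygen, and where the energy stands against the starting complex. Close to the finished ring, at 99% of the stretch of the path in which the bonds change the electronic energy at B3LYP-D3(BJ)/def2-SVP in the gas phase is 38.1 kcal/mol below the complex of the two partners, with C8-C6 at 1.53 Å (bond order 0.98), O1-C7 at 1.64 Å (0.83).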